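Which bonds have to be made and which broken, atom by atom, in `Cl[C:1]#[N+:5][O-:7].C[C@H](Br)[CH:3]=[O:9]>>C[C@H](Br)[C@@H:3]1[O:7][N:5]=[C:1](Cl)[O:9]1`?

As drawn, from left to right, this step is a 1,3-dipolar cycloaddition of a nitrile oxide to a carbonyl group.

Two bonds form: C1-O9 and O7-C3. No bond is drawn as broken outright. The triple bond C1-N5 is drawn as a double bond on the product side, and the double bond O9-C3 drops to a single bond.

What are the molecules on the two sides? The nitrile oxide `[O-:7][N+:5]#[C:1]Cl` carries a positive formal charge on N5 and a negative one on O7. The other reactant, `C[C@H](Br)[CH:3]=[O:9]`, is an aldehyde, with C3 as its carbonyl carbon and O9 as its carbonyl oxygen. The product side holds one molecule, `C[C@H](Br)[C@@H:3]1[O:7][N:5]=[C:1](Cl)[O:9]1`, which has no formal charges. Its five-membered ring runs from C3 through O7, N5, C1 and O9 back to C3.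

What sits at the reacting atoms? A chlorine stands on C1. On C3 stands a side chain whose carbon bears the bromine. In the product C3 is itself a stereocentre, with its configuration drawn.

For both reaction energies the reactant side's energy is taken off the product side's: a difference between the separate, relaxed molecules of the two sides; the level is B3LYP-D3(BJ)/def2-SVP in the gas phase, for geometries and harmonic frequencies too; the class is one in which two molecules become one; 298.15 K, every species an ideal gas at 1 atm; the entropy term means minus the temperature times the entropy of the product side less that of the reactant side, so lost entropy shows as a plus.

For this step the calculation gives a reaction energy of -40.0 kcal/mol in electronic energy and of -22.4 kcal/mol in free energy: its correction is +17.6 kcal/mol.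

The entropy term alone comes to +15.4 kcal/mol: the product is one molecule where two moved and turned freely, and that motion is now vibration; beside the entropy term stands +2.2 kcal/mol of zero-point energy and thermal enthalpy.

Over all 30,148 computed steps in which two molecules become one, whatever their class, none larger than 28 non-hydrogen atoms, the median correction is +18.1 kcal/mol, four in five from +16.0 kcal/mol to +19.8 kcal/mol; so the rule by the count of molecules reads, for a step of no known class: its electronic reaction energy plus 18.1 kcal/mol, with 2.1 kcal/mol as the margin. That margin comes from the classes counted, most of them cycloadditions, and does not hold for every class: many steps that join two molecules add only about 15 kcal/mol.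

Narrowed to this class (75 counted steps) the median correction is +17.4 kcal/mol and four in five fall between +16.2 kcal/mol and +18.4 kcal/mol; this step's own correction lies inside that range.

The class's rule gives a further step's reaction energy in free energy as its electronic reaction energy plus 17.4 kcal/mol, and its margin is 1.2 kcal/mol, the greatest distance from the median inside that range; at least four in five of the counted steps lie within it; neither margin says how accurate a reaction energy is at this level: each measures the spread of the correction.

The rule by the count of molecules, worked on this step, gives -21.9 kcal/mol where the calculation has -22.4 kcal/mol: 0.5 kcal/mol apart, inside that rule's margin of 2.1 kcal/mol.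

Worked with the class's median, -40.0 kcal/mol plus 17.4 kcal/mol comes to -22.6 kcal/mol, which lies 0.2 kcal/mol from the computed -22.4 kcal/mol, inside the class's margin of 1.2 kcal/mol; the nearer estimate is the class's. This step's electronic reaction energy is better taken from ωB97M-V/def2-TZVP, which on the same geometries gives -49.0 kcal/mol.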